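How high is the barrier to this hydrogen shift, and where between its two ends does the transition state lie? The step is drawn as `CCOC(=O)[C@]1(C)CC/[C:7](=[O+:4]/[O-:1])[CH2:2]C1>>CCOC(=O)[C@]1(C)CC[C:7]([O:4][OH:1])=[CH:2]C1`.

The step drawn here, read from left to right, is a 1,4-shift of a hydrogen from the syn alkyl group of a carbonyl oxide to its end oxygen.

The ring of the reactant has six atoms. One ring carbon carries both an ethyl ester group and a methyl group. C7 is the ring atom across from that carbon, and it bears O4, which in turn bears the terminal O1. O4 carries a formal positive charge and O1 a formal negative one. C2 is a ring carbon bonded to C7, and H2 is one of its two hydrogens. Reading across the arrow, H2-C2 breaks and H2-O1 forms. C2-C7 rises to a double bond, and C7-O4 drops to a single bond. Nothing in the drawing says how these changes are shared out along the path.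

The charges are IAO charges and the bond orders are of Wiberg's kind, in the IAO basis, at B3LYP-D3(BJ)/def2-SVP.

What does the geometry look like while H2 is in transit? The optimised structure has H2-O1 at 1.37 Å and H2-C2 at 1.34 Å at the transition state. For reference, the path starts from H2-C2 at 1.10 Å at the reactant end of the path and closes with H2-O1 at 0.97 Å at the product end of the path.

How far has each of the two bonds to hydrogen come, and which has come further? The calculation assigns an H2-O1 bond order of 0.36 at the transition state and an H2-C2 bond order of 0.50. H2-O1 has made 41% of its change in bond order, and H2-C2 has made 44% of its change in bond order. At the transition state, H2-C2 and H2-O1 are about equally far along. The two forming and breaking bonds have made 42% of their change in bond order on average at the transition state. This is a central transition state.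

What of the two bonds within the carbon and oxygen framework? At this saddle point they stand at a C2-C7 bond order of 1.31 at the transition state and a C7-O4 bond order of 1.32.

And how does the charge on the oxygen that receives H2 respond? O1 begins with a charge of -0.46 e on O1 at the reactant end of the path and arrives at a charge of -0.40 e on O1 at the transition state. The carbon that gives up H2 begins with a charge of -0.28 e on C2 at the reactant end of the path and arrives at a charge of -0.35 e on C2 at the transition state.

Is there any intermediate stop along the way? The path runs in one stage.

That leaves the cost of the passage and the end point. Unless something else is named, barriers are counted from the reactant at its lowest located minimum and given in electronic energy, in the gas phase, at ωB97M-V/def2-TZVP//B3LYP-D3(BJ)/def2-SVP. The calculation yields a 16.5 kcal/mol barrier above the reactant at its lowest located minimum, in electronic energy at ωB97M-V/def2-TZVP//B3LYP-D3(BJ)/def2-SVP in the gas phase. The step ends with a reaction energy of -20.5 kcal/mol between the reactant and the product, each at its lowest located minimum, in electronic energy at ωB97M-V/def2-TZVP//B3LYP-D3(BJ)/def2-SVP in the gas phase.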